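In the open-chain reactant `C[C:7](/[CH:2]=[N:3]/O)=[CH:4]\N` the reacting atoms make up a chain of four: N3, C2, C7 and C4. N3 carries a hydroxyl group and is drawn with a double bond to C2. C7 carries a methyl group and is drawn with a double bond to C4. C4, at the other end of the chain, bears an amino group.

What has to happen to reach `C[C:7]1=[CH:2][N:3](O)[CH:4]1N`? The two ends of the chain are joined, and C4-N3 forms as a new bond. C7-C4 drops to a single bond, and C2-N3 drops to a single bond as well. C7-C2 rises to a double bond. The product is a ring of four atoms with the hydroxyl group still on N3 and the amino group still on C4.

What would one expect from these drawings alone? The forecaster reasoned that this is a ring closure of a four-atom chain carrying two double bonds. It reasoned that the small ring and the loss of a double bond would make the closure costly in energy. From that cost the forecaster inferred that the transition state should lie late. The amino group on C4 was expected to make the new bond harder to form, and the hydroxyl group on N3 was expected to give no net help. The forecaster judged that the methyl group would play no part. The forecaster concluded that the barrier should be high and that all bonds would change in a single stage.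

Two conventions come before the numbers. On the energies, unless something else is named, an energy here is an electronic energy at B3LYP-D3(BJ)/def2-SVP in the gas phase, and a barrier is counted from the minimum at the reactant end of the path. On the bonds, the bond orders are of Wiberg's kind, in the IAO basis.

Where do the two chain ends stand at the start of the bond changes? The calculation gives this for the contact between C4 and N3: at 1% of the stretch of the path in which the bonds change the electronic energy at B3LYP-D3(BJ)/def2-SVP in the gas phase is 14.9 kcal/mol above the minimum at the reactant end of the path, with C4-N3 at 2.45 Å (bond order 0.12).

How high is the top of the path? The calculation gives a barrier of 33.9 kcal/mol in electronic energy above the minimum at the reactant end of the path at B3LYP-D3(BJ)/def2-SVP in the gas phase. On the same geometries the second method gives a barrier of 32.9 kcal/mol in electronic energy above the minimum at the reactant end of the path at ωB97M-V/def2-TZVP//B3LYP-D3(BJ)/def2-SVP in the gas phase. On the height, the blind forecast of 39.0 kcal/mol for the barrier in electronic energy above the minimum at the reactant end of the path at B3LYP-D3(BJ)/def2-SVP in the gas phase came out 5.1 kcal/mol too high.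

Where on the path is that top found? According to the calculation, the transition state lies at 64% of the stretch of the path in which the bonds change. The new bond has its own mark nearby, for which the calculation finds that C4-N3 reaches half of its change at 61% of that stretch. On the position, the blind forecast that the transition state would be late does not hold: judged by how far the bond changes have come, the transition state is central.

Do the four bonds change in one go or in separate episodes? On the shape of the path, the forecast that the path would run in one stage holds: along the path the bonds change in one stage.

What remains is the far end of the stretch, where the thing to look at is again the distance between C4 and N3 and the energy of the closed ring. The calculation finds that at 100% of the stretch of the path in which the bonds change the electronic energy at B3LYP-D3(BJ)/def2-SVP in the gas phase is 27.4 kcal/mol above the minimum at the reactant end of the path, with C4-N3 at 1.60 Å (bond order 0.83).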